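`c1(ncn(-c2ncccc2)c1)C[CH:4]O[C@@H](CN)C.C(#N)[CH:2]=[CH2:3]`

When the substrate radical meets acrylonitrile, how close do C4 and C3 stand at the transition state, and how high does the barrier lie?

The reaction as drawn is `c1(ncn(-c2ncccc2)c1)C[CH:4]O[C@@H](CN)C.C(#N)[CH:2]=[CH2:3]>>NC[C@H](O[C@H:4]([CH2:3][CH:2]C#N)Cc1cn(-c2ccccn2)cn1)C`. What happens here is an attack of a carbon radical on an alkene with an acceptor group.

The drawn structures name the bonds that change. One bond forms, C4-C3, and no bond breaks. C3-C2 turns into a single bond. In the substrate, C4 carries the unpaired electron, and its neighbours are the ether oxygen, one hydrogen and a methylene group. That methylene group links to a five-membered ring with two nitrogens, and one of these nitrogens bears a pyridine ring. In the acrylonitrile, C2 bears the cyano group and C3 is the methylene end of the alkene. In the product, C3 is bonded to C4, and the unpaired electron sits on C2, beside the cyano group.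

Two questions about geometry come next. What separates the two carbons at the saddle point, and what does the alkene bond measure there? The optimised saddle point has a C4-C3 separation of 2.32 Å in the transition state, set against a C4-C3 distance of 1.55 Å at the product end of the path. The alkene bond shows C3-C2 of length 1.33 Å at the reactant end of the path, a C3-C2 distance of 1.36 Å in the transition structure and a C3-C2 distance of 1.49 Å at the product end of the path.

That leaves the energies: how high is the barrier, and where does the step finish? For these numbers, gas-phase electronic energy is meant, counted from the complex of the two partners. The energies and coordinates were computed with OrbMol v2 (a neural network potential). The addition of C4 to C3 has a 3.0 kcal/mol barrier. For the balance of the step, the calculation yields a -24.3 kcal/mol reaction energy between the two end minima. Just one starting conformer and arrangement of the partners was followed. The potential imitates ωB97M-V with def2-TZVPD.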